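In the reaction `FC[C:7]#[CH:5].Cl[B:6](Cl)[Cl:4]>>FC/[C:7](=[CH:5]/[B:6](Cl)Cl)[Cl:4]`, the terminal alkyne carbon C5 carries one hydrogen and its neighbour C7 carries a fluoromethyl group, with the fluorine on the carbon next to C7. On the other side, B6 carries three chlorines, Cl4 among them. The step drawn here, read from left to right, is a haloboration of an alkyne, boron and the halogen adding to one side over four centres. The alkyne `[CH:5]#[C:7]CF` brings its C5-C7 triple bond, and boron trichloride, `Cl[B:6](Cl)[Cl:4]`, brings B6-Cl4, one of its three boron-chlorine bonds. Two bonds form and one breaks. C5-B6 forms between the terminal carbon and boron. C7-Cl4 forms between the inner alkyne carbon and the chlorine. B6-Cl4 breaks. The C5-C7 triple bond becomes a double bond. In the product `FC/[C:7]([Cl:4])=[CH:5]/[B:6](Cl)Cl`, C5 bears hydrogen and boron, which keeps two chlorines, and C7 bears Cl4 and the fluoromethyl group. In this class two molecules meet at the saddle point; level, geometries and harmonic frequencies: B3LYP-D3(BJ)/def2-SVP; ideal gases, 298.15 K, 1 atm each; barriers count from the separated molecules. Zero-point energy, thermal enthalpy and entropy all change on the way up; the first two changes, and minus the temperature times the third, make the electronic barrier a free energy of activation. In electronic energy the barrier is 13.9 kcal/mol, in free energy 25.7 kcal/mol: this step's correction comes to +11.8 kcal/mol. At the saddle point the two partners travel and tumble as one body; the free motion that is lost shows in the entropy term, +11.7 kcal/mol by itself. 59 steps of the class are counted: their median correction is +12.3 kcal/mol, and four of five run from +10.4 kcal/mol to +13.9 kcal/mol; this step's correction lies inside that range. Adding 12.3 kcal/mol to the electronic barrier of each of these steps gave the one in free energy to within 1.9 kcal/mol in at least four cases in five: the margin to keep. Here: 13.9 kcal/mol plus 12.3 kcal/mol makes 26.2 kcal/mol, against 25.7 kcal/mol computed: 0.5 kcal/mol apart, inside the margin.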